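`C=C1[CH-:6][C@@H:7](O)[N@@+:4]1(C)O`

Which bonds among N4, C6 and C7 have to be broken and made in the step `C=C1[CH-:6][C@@H:7](O)[N@@+:4]1(C)O>>C=C(/[CH:6]=[CH:7]\O)[N:4](C)O`, and what does the drawing place at each of these atoms? Sorted by what happens to the bonds, this step stands with steps that start from one molecule, from a public data set, recomputed at one level, in which likewise a carbon-nitrogen bond breaks and a carbon-carbon single bond becomes a double bond. Membership goes by the changing bonds and by which of them share an atom, not by what else the molecule bears; the largest member has 10 non-hydrogen atoms. One bond has to be broken, N4-C7, and one bond gains order, C7-C6; no bond forms between atoms that were apart. The reactant is a four-membered ring of N4, C7, C6 and one unlabelled carbon, and that unlabelled carbon carries an exocyclic methylene group. N4 bears the formal positive charge and, beyond its two ring bonds, a methyl group and a hydroxy group. C6 bears the formal negative charge and one hydrogen, and it stands between the unlabelled ring carbon and C7. C7 bears one hydrogen and a hydroxy group. The bond to be broken joins the positively charged nitrogen to the carbon with the hydroxy group, and the bond that gains order joins that same carbon to the negatively charged C6. The product is a neutral open chain in which C7-C6 is a double bond: C7 now bears only its hydrogen and hydroxy group beside that double bond, and N4 is an uncharged nitrogen with three single bonds. Measured from the minimum at the reactant end of the path, the two barriers share one level, B3LYP-D3(BJ)/def2-SVP, which also gave geometries and harmonic frequencies; the gas counts as ideal, 1 atm, 298.15 K; in this class one molecule passes through the saddle point. Three terms lead from the electronic barrier to the free energy of activation: zero-point energy, thermal enthalpy, and minus the temperature times the entropy, each as a change. A correction of -1.3 kcal/mol leads from this step's barrier of 8.4 kcal/mol in electronic energy to 7.1 kcal/mol in free energy. By itself the entropy term is -0.1 kcal/mol: on one molecule's way to the saddle point, translation and nearly all rotation stay as they were. In the 74 steps counted for this class the median correction is -1.0 kcal/mol, four in five from -1.6 kcal/mol to -0.5 kcal/mol; this step's correction lies inside that range. To estimate a further step of this class, take 1.0 kcal/mol off its electronic barrier and expect to be within 0.6 kcal/mol, as for at least four in five counted steps. On this step the rule predicts 7.4 kcal/mol, the calculation finds 7.1 kcal/mol, 0.3 kcal/mol away, inside the margin.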